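`CC(C)/[CH:4]=[S+:6]/[O-:3].c1coc([CH:9]=[CH2:2])c1`

Let us start with what we can read off the board. C4 carries an isopropyl group and one hydrogen, and a double bond joins it to S6, which also bears O3. On the alkene, C9 carries a furan ring, and C2 is the methylene end. We write the whole thing out: `CC(C)/[CH:4]=[S+:6]/[O-:3].c1coc([CH:9]=[CH2:2])c1>>CC(C)[C@H:4]1[S:6][O:3][CH2:2][C@H:9]1c1ccco1`. As drawn, from left to right, this step is a 1,3-dipolar cycloaddition of a sulfine (a thiocarbonyl oxide) to an alkene. Two bonds form, C4-C9 and O3-C2, and they close a ring of five atoms: C4, S6, O3, C2 and C9. C9-C2 drops to a single bond, and C4-S6 drops to a single bond as well.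

How high should the climb be? The forecaster judged the electronic match of the two partners to be reasonable. It pictured the vinylfuran as an electron-rich alkene and C4 as the electrophilic end of the dipole. The forecaster reasoned that the isopropyl group and the furan ring would come close on neighbouring ring carbons. The forecaster judged the barrier from these points.

And the energy of the whole step? The forecaster reasoned that the sulfine group was a weak, polarized pi system. It expected the exchange of that pi bond and the alkene pi bond for a carbon-carbon and a carbon-oxygen sigma bond to be clearly downhill. It thought the sulfur-oxygen single bond in the ring would be weak, and it expected the vinyl group to lose conjugation with the furan.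

Now we put numbers up. Energies are given in electronic energy at ωB97M-V/def2-TZVP//B3LYP-D3(BJ)/def2-SVP in the gas phase, unless something else is named, and a barrier is counted from the separated molecules. We begin with the bare electronic energy, where the calculation arrives at a barrier in electronic energy above the separated molecules at ωB97M-V/def2-TZVP//B3LYP-D3(BJ)/def2-SVP in the gas phase that comes to 18.7 kcal/mol. The blind forecast of 17.0 kcal/mol for the barrier in electronic energy above the separated molecules at ωB97M-V/def2-TZVP//B3LYP-D3(BJ)/def2-SVP in the gas phase came out 1.7 kcal/mol too low, which counts as a hit.

Zero-point energy is the next line on the board, and there we write a barrier in electronic energy with zero-point energy above the separated molecules at ωB97M-V/def2-TZVP//B3LYP-D3(BJ)/def2-SVP in the gas phase that comes to 20.1 kcal/mol. Enthalpy follows, with a barrier in enthalpy above the separated molecules at ωB97M-V/def2-TZVP//B3LYP-D3(BJ)/def2-SVP in the gas phase that comes to 19.4 kcal/mol.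

The free energy of activation is the difference in free energy between the saddle point and the separated molecules, the quantity that enters a rate expression. We start it from harmonic modes, with a barrier in free energy (harmonic, 1 atm) above the separated molecules at ωB97M-V/def2-TZVP//B3LYP-D3(BJ)/def2-SVP in the gas phase that comes to 33.7 kcal/mol on the board. Going from electronic energy to free energy (harmonic, 1 atm) at B3LYP-D3(BJ)/def2-SVP in the gas phase raises the barrier, counted from the separated molecules, by 15.0 kcal/mol. Treating the low modes after Grimme, we write a barrier in free energy (low modes after Grimme, 1 atm) above the separated molecules at ωB97M-V/def2-TZVP//B3LYP-D3(BJ)/def2-SVP in the gas phase that comes to 34.3 kcal/mol. Moving to the molar standard state, the harmonic treatment gives a barrier in free energy (harmonic, 1 M) above the separated molecules at ωB97M-V/def2-TZVP//B3LYP-D3(BJ)/def2-SVP in the gas phase that comes to 31.8 kcal/mol. The Grimme treatment in that same standard state gives a barrier in free energy (low modes after Grimme, 1 M) above the separated molecules at ωB97M-V/def2-TZVP//B3LYP-D3(BJ)/def2-SVP in the gas phase that comes to 32.4 kcal/mol.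

Where does the step lead? The path ends with a reaction energy of -24.6 kcal/mol in electronic energy between the minima at the two ends of the path at ωB97M-V/def2-TZVP//B3LYP-D3(BJ)/def2-SVP in the gas phase. The same two minima show a reaction energy of -28.1 kcal/mol in electronic energy between the minima at the two ends of the path at B3LYP-D3(BJ)/def2-SVP in the gas phase. The separated molecules show a reaction energy of -32.6 kcal/mol in electronic energy between the separate, relaxed molecules of the two sides at ωB97M-V/def2-TZVP//B3LYP-D3(BJ)/def2-SVP in the gas phase. The blind forecast of -22.0 kcal/mol for the reaction energy in electronic energy between the separate, relaxed molecules of the two sides at ωB97M-V/def2-TZVP//B3LYP-D3(BJ)/def2-SVP in the gas phase came out 10.6 kcal/mol too high.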